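Question: for the addition of `C=O` to `CCN=C(C)C` giving `CCC(C)(C)N1CO1`, which bonds change, what does the saddle point look like, and how high is the barrier?

Begin with the groups around the reacting atoms. In `C[C:4](C)=[N:3][CH2:7]C`, C4 is doubly bonded to N3 and bears two methyl groups. N3 carries an ethyl group, attached through the methylene carbon C7. The second reactant, `[O:6]=[CH2:5]`, is a carbonyl carbon C5 with two hydrogen atoms and the oxygen O6. In the product `C[C:4](C)([N:3]1[O:6][CH2:5]1)[CH2:7]C`, N3, O6 and C5 make up a three-membered ring, and C4 holds the two methyl groups, the ethyl group and N3.

Setting the two sides next to each other gives the list of changes. C4-C7 forms and C7-N3 breaks, so the ethyl group sits on nitrogen in the reactant and on the neighbouring carbon in the product. C5-N3 forms and N3-O6 forms, which closes the ring. C4-N3 drops to a single bond, and C5-O6 drops to a single bond.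

What would one expect from the structures alone? The forecaster reasoned that four bonds changing in a single event should be costly. It reasoned that the alkyl shift from nitrogen to carbon would have no cationic centre to assist it. It thought that the carbonyl partner would have to pay for giving up its double bond, and that the small new ring would add to the cost. The forecaster pictured the migrating carbon bridging N3 and C4, so that C7-N3 should be stretched a good deal at the saddle point. The forecaster held that nitrogen would engage the carbonyl carbon in preference to the oxygen, so that N3-O6 should still be long and should have made the smaller share of its change.

Now the geometry. The calculation places C4-C7 at 1.92 Å and C5-N3 at 1.56 Å and N3-O6 at 2.19 Å and C7-N3 at 1.87 Å at the transition state. On the breaking bond, the forecast of 2.05 Å for C7-N3 came out 0.18 Å too long. On the ring-closing bond to oxygen, the forecast of 2.10 Å for N3-O6 came out 0.09 Å too short, which counts as a hit.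

How far has each bond come? A word on the measures: the bond orders are of Wiberg's kind, in the IAO basis and the charges are IAO charges, at B3LYP-D3(BJ)/def2-SVP on the data set's geometries. For the ethyl shift the calculation gives that C7-N3 has made 58% of its change in bond order at the transition state, and C4-C7 has made 47% of its change in bond order. For the ring, C5-N3 has made 80% of its change in bond order, and N3-O6 has made 29% of its change in bond order. On the pair that the forecaster compared: the blind forecast that C7-N3 would be further along than N3-O6 at the transition state holds: at the transition state, C7-N3 is further along than N3-O6. Within the ring itself, the bond order of C5-N3 at the transition state, 0.80, is larger than that of N3-O6, 0.27. Where does the charge sit in this arrangement? The calculation finds -0.63 e on O6 at the transition state and 0.28 e on C4. As an overall measure, on average the four forming and breaking bonds stand at 54% of their change in bond order, and the saddle point is central.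

Only now the energies, and here a convention is needed: energies are given in electronic energy at B3LYP-D3/TZVP in the gas phase, unless something else is named, and a barrier is counted from the separate reactants, each as the data set optimised it on its own. The energies are the RGD1 data set's own, at B3LYP-D3/TZVP; the set assigned the saddle point to this reaction with a trained classifier and reports no path followed from it at a DFT level; bond orders and charges are ours, at B3LYP-D3(BJ)/def2-SVP on the data set's geometries. The calculation gives a barrier of 74.8 kcal/mol in electronic energy at B3LYP-D3/TZVP in the gas phase (above the separate reactants, each as the data set optimised it on its own). Held against that, the blind forecast of 65.0 kcal/mol for the barrier in electronic energy at B3LYP-D3/TZVP in the gas phase (above the separate reactants, each as the data set optimised it on its own) came out 9.8 kcal/mol too low. How do the two sides compare? The calculation gives a reaction energy of 30.8 kcal/mol in electronic energy at B3LYP-D3/TZVP in the gas phase (between the molecules of the two sides, each as the data set optimised it on its own). For the way back from the ring product the calculation gives a 43.9 kcal/mol reverse barrier in electronic energy at B3LYP-D3/TZVP in the gas phase (above the product as the data set optimised it on its own).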